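How high is the barrier when a copper hydride meets the alkene of this substrate? The step is drawn as follows: `[CuH:1]<-1(<-[CH2:2]=[CH:3]1CN(c1c(Br)cccc1Br)C1=NCCN1)<-[C]1N(C(C)=C(C)N1C)C>>[Cu:1]([CH2:2][CH2:3]CN(C1=NCCN1)c1c(cccc1Br)Br)<-[C]1N(C(=C(N1C)C)C)C`. The step is the shift of a hydride from copper to the inner carbon of a bound alkene. Before the step, the metal has three partners: the carbene, the hydrogen H1 and the alkene C2-C3, held side-on. In the starting complex Cu1 bears a tetramethyl imidazolylidene carbene. The alkene belongs to an allyl group on a tertiary amine nitrogen. That nitrogen also carries a phenyl ring with bromine at both ortho positions, and a five-membered ring containing two nitrogens, attached through the ring carbon that lies between them. Neither of these groups is bonded to the metal in the drawing. As drawn, C3-H1 forms while Cu1-H1 and Cu1-C3 break. After the step, Cu1 remains on the end carbon C2 and keeps its carbene, giving a copper alkyl in which C3 carries the former H1.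

Two questions stay open in the drawing. Which carbon of the alkene keeps the copper? The direction of addition was fixed by the drawing and not found by the calculation, and the direction that puts Cu1 on C3 is not part of this account. Does the hydride take the alkene ahead of the other groups of the molecule? Whether the hydride would take another group of the molecule first was not examined.

Both energies and geometries are those of OrbMol v2 (a neural network potential); the potential was trained to reproduce ωB97M-V/def2-TZVPD, and a small network, taught at that level on copper hydride insertions that leave copper on the inner carbon and on like steps at other metals, but on none that leave copper on the end carbon, corrected both geometries and energies. The complex was taken as a singlet at all three points. The shape of the step can now be followed through its three points. Cu1-H1 is 1.57 Å before the step and 1.62 Å at the saddle, and at the saddle point C3-H1 is 1.59 Å. Cu1-C3 runs from 2.01 Å before the step to 2.03 Å in the transition structure. C3-C2 is 1.39 Å before the step and 1.44 Å in the transition structure. No bond lengths are given for the end, as too few were checked.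

Barriers are counted from the first minimum, as gas-phase electronic energy. The step climbs over an activation barrier of 14.7 kcal/mol. A single initial conformer underlies the barrier. The step ends 23.2 kcal/mol below its start, and the profile holds a return barrier of 37.9 kcal/mol. Zero-point energy is missing from the electronic energies, while a hydrogen moves in this step. The other steps of the cycle were not computed.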